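How much does the barrier of this step depend on the kind of calculation, and what do I allow for on the next step of its class?

Let us begin with the drawing and with the groups that sit on the reacting atoms. Here is the step: `C[O:7][CH2:3]/[N:6]=[CH:2]\N>>C[O:7][CH:2](N)[N:6]=[CH2:3]`. The steps of its class are taken from two public data sets and computed anew: those in which the same pattern of bonds between the same elements forms, breaks and changes in order.

In the reactant, C3 is a methylene carbon bearing two hydrogens, and it stands between two heteroatoms, O7 on one side and N6 on the other. O7 carries a methyl group, so the oxygen and that methyl make up a methoxy group on C3. N6 has a single bond to C3 and a double bond to C2. C2 bears one hydrogen and an amino group, whose nitrogen is unlabelled and carries two hydrogens, so C2 has two nitrogens attached to it. The reactant is an open chain with no ring and no formal charge.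

Now read across the arrow. The methoxy group starts on C3 and ends on C2, and those two carbons are both attached to N6, which lies between them. C3-O7 breaks. C2-O7 forms. C2-N6 drops to a single bond. C3-N6 rises to a double bond. The methyl group on O7 and the amino group on C2 take no part in these changes as drawn. At the saddle point, the reacting atoms C2, N6, C3 and O7 form a ring of four atoms. New in the product is the carbon C2 bearing the methoxy group along with its hydrogen and amino group, and C3 as a methylene end on N6.

Barriers from the minimum at the reactant end of the path, in electronic energy, in the gas phase, on geometries optimised at B3LYP-D3(BJ)/def2-SVP. This step's barrier reads 71.3 kcal/mol at M06-2X/def2-TZVP and 66.9 kcal/mol at ωB97M-V/def2-TZVP, a move by -4.4 kcal/mol. The class's own record, 72 steps computed alike: a median move of -3.7 kcal/mol, eight of ten from -4.5 kcal/mol to -2.5 kcal/mol: this step lies inside that span. What to allow for on a next step of this class computed alike: 1.2 kcal/mol around the barrier at M06-2X/def2-TZVP with the class's median added, as in eight of ten or more of these steps. This step's own sum, 67.6 kcal/mol, misses its barrier at ωB97M-V/def2-TZVP by 0.7 kcal/mol: within the allowance; with nothing added the two barriers lie 4.4 kcal/mol apart; this step is itself among the 72 steps counted.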